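In the reactant `COC[C:6]#[N+:9][N-:1]/[C:3](OC)=[N:7]/C`, a methoxymethyl group sits on C6, the carbon at one end of the open chain, and C6 is triply bonded to N9. N9 carries the formal positive charge and is bonded to N1, which carries the formal negative charge. N1 is bonded to C3, which bears a methoxy group and is doubly bonded to N7, and a methyl group sits on N7 at the other end of the chain. The product is `COC[c:6]1[n:7](C)[c:3](OC)[n:1][n:9]1`. The step drawn here, read from left to right, is a ring closure of an N-imidoyl nitrile imine to a 4H-1,2,4-triazole. One new bond is drawn: C6-N7 forms and joins the two ends of the chain. C3-N7 drops to a single bond. N1-C3 rises to a double bond. C6-N9 is drawn triple in the reactant and double in the product. The product carries no formal charge and holds a five-membered ring of two carbons and three nitrogens. In that ring, N7 bears the methyl group and is bonded to C3 and C6, while C6 bears the methoxymethyl group and is doubly bonded to N9. In the steps of this class one molecule passes through the saddle point; either barrier is a height above the reactant at its lowest located minimum; energies, harmonic frequencies and geometries are from B3LYP-D3(BJ)/def2-SVP, the gas ideal, 1 atm, 298.15 K. A Gibbs free energy of activation adds to the electronic barrier the changes in zero-point energy, thermal enthalpy and, times minus the temperature, entropy. This step's barrier goes from 6.3 kcal/mol in electronic energy to 6.0 kcal/mol in free energy: by -0.3 kcal/mol. Counted over 65 of the class's steps, the correction has a median of +0.6 kcal/mol; the middle four fifths reach from 0.0 kcal/mol to +1.2 kcal/mol; the step told here lies under that range. With only the electronic barrier of a further step in hand: add 0.6 kcal/mol, keep 0.6 kcal/mol as margin; at least four of five counted steps lay inside. For this step the sum is 6.9 kcal/mol, the computed barrier 6.0 kcal/mol: a gap of 0.9 kcal/mol, outside the margin.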